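The question is which bonds change in the step `O=C1O[CH2:5][CH2:6][NH:3]1>>O=C(O[CH3:5])[NH+:3]=[CH-:6]` and how high the barrier of that step is. The reactant `O=C1[NH:3][CH2:6][CH2:5]O1` is a cyclic carbamate with a five-membered ring of the carbonyl carbon, the ring oxygen, C5, C6 and N3. Both reacting carbons are ring methylene groups: C5 is bonded to the ring oxygen, C6 to N3, and N3 to the carbonyl carbon and one hydrogen of its own. A carbon-hydrogen bond forms, a carbon-carbon bond breaks, a carbon-hydrogen bond breaks and a carbon-nitrogen single bond becomes a double bond: this pattern the step shares with the other members of its class, steps that start from one molecule, all from two public data sets, all recomputed at one level. Membership goes by the changing bonds and by which of them share an atom, not by what else the molecule bears; the largest member has 10 non-hydrogen atoms. In this step the reacting atoms are H6, C5, C6 and N3. H6 is one of the two hydrogens of the methylene group at C6. C6-H6 breaks and C5-H6 forms, so that hydrogen changes carbon. C6-C5, the one bond joining the two methylene carbons, breaks in the same step, and this opens the ring. N3-C6 rises to a double bond. At the saddle point three of the four named atoms, H6, C5 and C6, form a ring, and N3 lies outside it. The product `[CH-:6]=[NH+:3]C(=O)O[CH3:5]` is an open chain: C5 is now a methyl group with three hydrogens on the oxygen, C6 is a terminal carbon with one hydrogen and a formal negative charge, and N3 bears a formal positive charge. Both charges are new in the drawing. One level throughout, B3LYP-D3(BJ)/def2-SVP, geometries and harmonic frequencies included; 298.15 K, an ideal gas at 1 atm; in this class one molecule passes through the saddle point; each barrier is taken from the minimum at the reactant end of the path. A free energy of activation holds more than the electronic barrier: the changes in zero-point energy and thermal enthalpy, and the entropy change times minus the temperature. The electronic barrier of this step, 91.2 kcal/mol, becomes 86.4 kcal/mol in free energy: the correction amounts to -4.8 kcal/mol. -0.3 kcal/mol is the entropy term by itself: translation and nearly all rotation of the single molecule carry through to the saddle point unchanged. 89 of this class's steps give a median correction of -5.5 kcal/mol; their middle four fifths span -6.4 kcal/mol to -4.3 kcal/mol; the step told here lies inside that range. To estimate a further step of this class, take 5.5 kcal/mol off its electronic barrier and expect to be within 1.2 kcal/mol, as for at least four in five counted steps. On this step the rule predicts 85.7 kcal/mol, the calculation finds 86.4 kcal/mol, 0.7 kcal/mol away, inside the margin.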